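Three groups flank the reacting atoms in `N#CC[N:5]=[N+:7]=[N-:4].CN(C)[C:2]#[C:9]C>>CN(C)[c:2]1[n:4][n:7][n:5](CC#N)[c:9]1C`: the azide carries a cyanomethyl group on N5, which is bonded to the central N7 and through it to the terminal N4, and the alkyne has a dimethylamino group on C2 and a methyl group on C9. Two bonds form, N5-C9 and N4-C2, and the product as drawn is a five-membered ring of C2, N4, N7, N5 and C9, with the dimethylamino group still on C2 and the methyl group on C9.

The step drawn here, read from left to right, is a 1,3-dipolar cycloaddition of an azide to an alkyne.

The saddle point of this step and the minima on both sides were optimised at B3LYP-D3(BJ)/def2-SVP in the gas phase; each other level named below is a single point on those geometries. How high does the barrier of this one saddle point come out at each level? What reaction energy stands beside it? And how far does each barrier lie from the value at the level of the geometry?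

Throughout, energies are given in electronic energy at B3LYP-D3(BJ)/def2-SVP in the gas phase and a barrier is counted from the complex of the two partners, unless something else is named. The geometry's own level gives a barrier that comes to 24.3 kcal/mol in electronic energy above the complex of the two partners at B3LYP-D3(BJ)/def2-SVP in the gas phase. A single point on these structures yields a barrier that comes to 23.4 kcal/mol in electronic energy above the complex of the two partners at B3LYP/6-31G(d)//B3LYP-D3(BJ)/def2-SVP in the gas phase. Next in line stands a barrier that comes to 29.2 kcal/mol in electronic energy above the complex of the two partners at M06-2X/6-311+G(d,p)//B3LYP-D3(BJ)/def2-SVP in the gas phase. Two levels remain, one functional with two basis sets. For this step the calculation finds a barrier that comes to 28.7 kcal/mol in electronic energy above the complex of the two partners at ωB97X-D/def2-SVP//B3LYP-D3(BJ)/def2-SVP in the gas phase, and the second basis set carries a barrier that comes to 30.7 kcal/mol in electronic energy above the complex of the two partners at ωB97X-D/def2-TZVP//B3LYP-D3(BJ)/def2-SVP in the gas phase.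

Now the reaction energies, taken in the same order of levels. The path ending at `Cc1c(N(C)C)nnn1CC#N` has a -67.3 kcal/mol reaction energy in electronic energy between the minima at the two ends of the path at B3LYP-D3(BJ)/def2-SVP in the gas phase. The opening single point yields a -67.2 kcal/mol reaction energy in electronic energy between the minima at the two ends of the path at B3LYP/6-31G(d)//B3LYP-D3(BJ)/def2-SVP in the gas phase. Beside it stands a -68.4 kcal/mol reaction energy in electronic energy between the minima at the two ends of the path at M06-2X/6-311+G(d,p)//B3LYP-D3(BJ)/def2-SVP in the gas phase. The pair of levels that share one functional brings a -75.0 kcal/mol reaction energy in electronic energy between the minima at the two ends of the path at ωB97X-D/def2-SVP//B3LYP-D3(BJ)/def2-SVP in the gas phase, and then a -68.7 kcal/mol reaction energy in electronic energy between the minima at the two ends of the path at ωB97X-D/def2-TZVP//B3LYP-D3(BJ)/def2-SVP in the gas phase.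

What remains is the distance of each barrier from the geometry's own level. Taking the levels in the order used above, with B3LYP-D3(BJ)/def2-SVP as the reference, B3LYP/6-31G(d)//B3LYP-D3(BJ)/def2-SVP moves the barrier, counted from the complex of the two partners, by no more than 0.9 kcal/mol, in electronic energy in the gas phase: the two values count as about the same. For the next level, with B3LYP-D3(BJ)/def2-SVP as the reference, M06-2X/6-311+G(d,p)//B3LYP-D3(BJ)/def2-SVP gives a barrier, counted from the complex of the two partners, that is 4.9 kcal/mol higher, in electronic energy in the gas phase. Then, with B3LYP-D3(BJ)/def2-SVP as the reference, ωB97X-D/def2-SVP//B3LYP-D3(BJ)/def2-SVP gives a barrier, counted from the complex of the two partners, that is 4.4 kcal/mol higher, in electronic energy in the gas phase. Finally, with B3LYP-D3(BJ)/def2-SVP as the reference, ωB97X-D/def2-TZVP//B3LYP-D3(BJ)/def2-SVP gives a barrier, counted from the complex of the two partners, that is 6.4 kcal/mol higher, in electronic energy in the gas phase.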